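`Clc1cccc(C(c2cccc(Cl)c2)[S@H+:1][SiH2-:6])c1>>Clc1cccc(C(c2cccc(Cl)c2)[S:1][SiH3:6])c1`

`CCCC(CCC)[S@@H+:1][SiH2-:6]>>CCCC(CCC)[S:1][SiH3:6]`

Read from left to right, both reactions drawn here are of one class: each is a shift of a hydrogen from sulfur to silicon in the Lewis adduct of a silylene with a single thiol molecule, the second half of the insertion into the S-H bond, computed in the gas phase.

The single change between the two structures is the pair of like groups on the carbon bound to S1: two 3-chlorophenyl groups in the 3-chlorophenyl member, two propyl groups in the propyl member. Each 3-chlorophenyl group is a benzene ring bearing one chlorine atom, and each propyl group is an unbranched chain of three carbon atoms. The carbon that holds the pair also carries one hydrogen. It stands next to S1, an atom that loses a bond, and its own bonds stay as drawn. Each reactant is an adduct in which S1 holds three substituents: this carbon, H1 and Si6. S1 bears a formal positive charge. Si6, which carries two further hydrogens, bears a formal negative charge. In both members, one bond forms and one breaks: Si6-H1 forms and S1-H1 breaks. Each product is a neutral molecule in which S1 is bound to the carbon and to Si6, and Si6 is bound to three hydrogens, the former H1 among them. The product of the 3-chlorophenyl member keeps its two 3-chlorophenyl groups on the carbon, and the product of the propyl member keeps its two propyl groups there.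

The zero of both barriers is the reactant at its lowest located minimum; the level B3LYP-D3(BJ)/def2-SVP and the gas phase apply to every barrier here; both kinds of energy are computed on one set of geometries, optimised at B3LYP-D3(BJ)/def2-SVP, with the harmonic frequencies from there; two barriers that lie 1.0 kcal/mol or less apart count as too close to call; the free energies are for 298.15 K, each molecule taken as an ideal gas at 1 atm. In electronic energy the barrier is 15.4 kcal/mol for the 3-chlorophenyl member and 15.7 kcal/mol for the propyl member, a gap of 0.3 kcal/mol: too close to call. The 3-chlorophenyl member's barrier stands at 12.5 kcal/mol and the propyl member's at 14.1 kcal/mol in free energy, a gap of 1.6 kcal/mol with the 3-chlorophenyl member as the lower. Between electronic energy and free energy the two barriers move by -2.9 kcal/mol (the 3-chlorophenyl member) and -1.6 kcal/mol (the propyl member); the gap between the two, counted as the propyl member's barrier less the 3-chlorophenyl member's, changes from +0.3 kcal/mol to +1.6 kcal/mol, by 1.3 kcal/mol. Over 123 counted pairs, made of 117 reactions of this class, the same change of the kind of energy moves a barrier by 2.3 kcal/mol in the median and a pair's gap by 0.4 kcal/mol, sizes without sign; eight of ten gaps move by 0.9 kcal/mol or less; the order that is called in electronic energy, in 50 pairs, stands in free energy in 41, is turned round in none and is too close to call in 9; the class's count takes in this pair too. Should a further pair of this class come up, the gap in free energy is estimated as the gap in electronic energy, plus or minus 0.9 kcal/mol in eight cases of ten; a barrier by itself moves by 2.3 kcal/mol in the median, at least twice as far as a gap (0.4 kcal/mol); these numbers leave aside how near the harmonic treatment comes to the truth. The gap of this pair moves by 1.3 kcal/mol, which lies beyond the 0.9 kcal/mol that covers eight cases of ten; and an order that cannot be called in electronic energy is called in free energy: the lower barrier is the 3-chlorophenyl member's.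

How often such an estimate holds was counted on some computed cases of the class; for further cases it may hold less often.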